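`C[CH:3]=[N+:9]=[N-:6].C1COC([C:8]#[CH:5])O1`

The ring to hold in mind has five atoms: C3, N9, N6, C8 and C5. The methyl member is drawn as `C[CH:3]=[N+:9]=[N-:6].C1COC([C:8]#[CH:5])O1>>C[C@H:3]1[N:9]=[N:6][C:8](C2OCCO2)=[CH:5]1`, and the hydrogen member as `[CH2:3]=[N+:9]=[N-:6].C1COC([C:8]#[CH:5])O1>>C1COC([C:8]2=[CH:5][CH2:3][N:9]=[N:6]2)O1`. Two bonds form, C3-C5 and N6-C8, and they close the ring. C3 joins C5, the carbon of the triple bond that bears a hydrogen. N6, the end of the nitrogen pair, joins C8, the carbon that bears the ring with two oxygens. Going by the drawings, C3-N9 drops to a single bond, and C5-C8 goes from triple to double.

The one change: C3 carries a methyl group and a hydrogen in `CC=[N+]=[N-]`, two hydrogens in `C=[N+]=[N-]`. The partner `C#CC1OCCO1` is shared by both members. The varied group therefore sits directly on an atom that gains a bond, and it stays outside the ring.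

Open questions for later me. What does the methyl group on C3 do to the barrier? What happens at the saddle point to C3-C5, the new bond at the changed carbon? And what happens to N6-C8, across the ring from it?

Barrier first, with the convention for these notes: unless something else is named, barriers are counted from the complex of the two partners and given in electronic energy, in the gas phase, at ωB97M-V/def2-TZVP//B3LYP-D3(BJ)/def2-SVP. Going from the hydrogen member to the methyl member lowers the barrier in electronic energy above the complex of the two partners at ωB97M-V/def2-TZVP//B3LYP-D3(BJ)/def2-SVP in the gas phase by 1.6 kcal/mol, from 18.1 kcal/mol to 16.5 kcal/mol.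

Now the two saddle points. The methyl group stands on C3. The bond to ask about next is C3-C5, then N6-C8. How long is each one, how far has each come, and how evenly do they change? A note on the scale for this: bond orders are Wiberg bond orders in the IAO basis, at B3LYP-D3(BJ)/def2-SVP. For the two structures, the two members are about the same in the C3-C5 distance, the N6-C8 distance, the mean share of their change in bond order that the two forming bonds have made and the synchronicity, all at the transition state. As for the place on the path, the transition state is early in both members.

Where does each path end? Both finish at the closed ring, and the calculation puts the methyl member at a reaction energy for the methyl member of -57.4 kcal/mol in electronic energy between the minima at the two ends of the path at ωB97M-V/def2-TZVP//B3LYP-D3(BJ)/def2-SVP in the gas phase. The hydrogen member comes to a reaction energy for the hydrogen member of -56.4 kcal/mol in electronic energy between the minima at the two ends of the path at ωB97M-V/def2-TZVP//B3LYP-D3(BJ)/def2-SVP in the gas phase.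

Last check: how far does the effect on the barrier hang on the level? In the calculation the hydrogen member has a 16.8 kcal/mol barrier in electronic energy above the complex of the two partners at B3LYP-D3(BJ)/def2-SVP in the gas phase for the hydrogen member. The methyl member has a 15.5 kcal/mol barrier in electronic energy above the complex of the two partners at B3LYP-D3(BJ)/def2-SVP in the gas phase for the methyl member.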